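How high is the climb when this ring takes up that alkene, and where along the path does it peak?

Let us go slowly, and look at which groups sit on the reacting atoms in `C[c:4]1[n:7][n:1][cH:10][n:3][n:5]1.C[C:9](C=O)=[CH2:2]>>C[C@:4]12[N:7]=[N:1][C@H:10]([N:3]=[N:5]1)[C@@:9](C)(C=O)[CH2:2]2`. The ring of the first partner has six members, two carbon atoms and four nitrogen atoms. Its carbon C4 carries a methyl group, its carbon C10 carries a hydrogen, and N1, N3, N5 and N7 carry nothing. The second partner has a carbon-carbon double bond between C2 and C9. C2 is a bare methylene end, and C9 bears a methyl group and an aldehyde group.

As drawn, from left to right, this step is a Diels-Alder reaction of an azine with an alkene.

Now compare the two sides of the arrow. C4-C2 and C10-C9 are new bonds, so two bonds form, and C4 and C10 become the bridgeheads of a bicycle. C2-C9 drops to a single bond. N7-N1 and N5-N3 rise to double bonds, and they stand as the two nitrogen bridges. C4-N5, C4-N7, N3-C10 and N1-C10 drop to single bonds. C9 ends up with four carbon neighbours.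

What would one expect from these structures alone? The forecaster reasoned that the ring would be very electron poor and would gladly accept electron density from the alkene. It reasoned that the aldehyde group would make the alkene somewhat electron poor too, which would make the match less favourable than with a plain alkene. The methyl group on C4 should raise the barrier slightly. Counting from a complex of the two partners should add to the climb. The forecaster argued that C2 would carry the largest coefficient of the filled orbital of the alkene and would be unencumbered. It argued that C9 would have to become a quaternary centre. The forecaster concluded that C4-C2 would change before C10-C9. It pictured a single concerted passage with no intermediate, and the transition state should be central.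

Now let the calculation speak. What follows is electronic energy at B3LYP-D3(BJ)/def2-SVP in the gas phase wherever nothing else is named, with each barrier counted from the complex of the two partners. By bond order is meant the Wiberg bond order in the IAO basis. The pairs of atoms to watch are C4 with C2 and C10 with C9. 5% into the stretch of the path in which the bonds change, the electronic energy at B3LYP-D3(BJ)/def2-SVP in the gas phase stands at 7.3 kcal/mol above the complex of the two partners; C4-C2 is 2.55 Å long (bond order 0.07), C10-C9 is 2.67 Å long (0.05).

Follow those two pairs upward to the top of the climb. Where does it lie? The transition state lies at 53% of the stretch of the path in which the bonds change. The blind forecast that the transition state would be central holds: judged by how far the bond changes have come, the transition state is central.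

How high is that top? The climb comes out as a barrier of 17.9 kcal/mol in electronic energy above the complex of the two partners at B3LYP-D3(BJ)/def2-SVP in the gas phase. Beside it stands a barrier of 19.7 kcal/mol in electronic energy above the complex of the two partners at ωB97M-V/def2-TZVP//B3LYP-D3(BJ)/def2-SVP in the gas phase. On the height, the blind forecast of 23.0 kcal/mol for the barrier in electronic energy above the complex of the two partners at B3LYP-D3(BJ)/def2-SVP in the gas phase came out 5.1 kcal/mol too high.

How many stages does the path have? The blind forecast that the path would run in one stage holds: the path has a single stage.

Now take each new bond on its own. C4-C2 is half changed at 55% of the stretch of the path in which the bonds change, and C10-C9 is half changed at 64% of that stretch. As to the sequence, the blind forecast that C4-C2 would change before C10-C9 along the path has the numbers leaning in its favour: they put C4-C2 ahead, though not by enough on every measure for a firm call.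

Past the top, return to the same two pairs of atoms. 98% into the stretch of the path in which the bonds change, the electronic energy at B3LYP-D3(BJ)/def2-SVP in the gas phase stands at 4.6 kcal/mol below the complex of the two partners; C4-C2 is 1.61 Å long (bond order 0.90), C10-C9 is 1.72 Å long (0.81). At 98% of that stretch the path is not yet at its end: the energy there lies 4.3 kcal/mol above the minimum at the product end of the path. The calculation gives a -8.9 kcal/mol reaction energy in electronic energy between the minima at the two ends of the path at B3LYP-D3(BJ)/def2-SVP in the gas phase. For steps of this kind the more reliable ωB97M-V/def2-TZVP puts the reaction energy about 6 kcal/mol lower than B3LYP-D3(BJ)/def2-SVP does, which would make it about -15 kcal/mol for this step.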